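`CO[C-:6]([CH:8]=[CH2:2])[N+:9]#[C:1]C>>CO[C:6]1=[CH:8][CH2:2][C:1](C)=[N:9]1`

`C[C:1]#[N+:9][C-:6](c1cccc(F)c1)[CH:8]=[CH2:2]>>C[C:1]1=[N:9][C:6](c2cccc(F)c2)=[CH:8][CH2:2]1`

The two reactions drawn here belong to one class: read from left to right, each is a 1,5-electrocyclisation of a C-vinyl nitrile ylide.

The single change between the two structures is the group on C6: the methoxy member carries a methoxy group there, bound through its oxygen, and the 3-fluorophenyl member carries a 3-fluorophenyl group, bound through a ring carbon, with the fluorine at the meta position of that ring. Everything else in the two reactants is the same. Each is an open chain of five atoms, running C2, C8, C6, N9, C1. C2 is a methylene end doubly bonded to C8; C6 bears the formal negative charge and N9 the formal positive charge; N9 is triply bonded to C1, which carries a methyl group. In both reactions the two ends of the chain join: C1-C2 forms, and no bond breaks. C6-C8 rises to a double bond and C8-C2 drops to a single bond. C1 and N9, triply bonded in the reactants, are doubly bonded in the products. The changed group stands on C6, which is no end of the new bond: C8 lies between C6 and C2, and N9 lies between C6 and C1. Each product is a neutral five-membered ring of four carbons and one nitrogen, with C2 as its methylene and the methyl group on C1.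

The numbers compared are electronic energies at B3LYP-D3(BJ)/def2-SVP; the zero of both barriers is the reactant at its lowest located minimum; no lower barrier is named where the two lie within 1.0 kcal/mol; the geometries come from the gas phase for both media. In the gas phase one finds a barrier of 10.1 kcal/mol for the methoxy member and of 11.5 kcal/mol for the 3-fluorophenyl member; the gap is 1.4 kcal/mol, and the lower barrier is the methoxy member's. For the methoxy member the barrier in a conductor-like polarizable continuum model of toluene is 10.0 kcal/mol, for the 3-fluorophenyl member it is 11.4 kcal/mol: the methoxy member has the lower barrier, by 1.4 kcal/mol. Between the gas phase and the conductor-like model of toluene the two barriers move by -0.1 kcal/mol (the methoxy member) and -0.1 kcal/mol (the 3-fluorophenyl member): taken as the 3-fluorophenyl member's barrier less the methoxy member's, the gap is +1.4 kcal/mol before the change and after, the same to the tenth. Among 112 counted pairs that 98 reactions of the class form, the same change of medium moves a barrier by 0.1 kcal/mol in the median and a pair's gap by 0.1 kcal/mol, sizes without sign; eight of ten gaps move by 0.3 kcal/mol or less; 57 of the pairs have a gap that is called in the gas phase: in the conductor-like model of toluene the order is kept in 53 of these, turned round in none and too close to call in 4; this pair is among those counted. With a further pair of the class in view, what the gap is in the gas phase serves as the estimate in the conductor-like model of toluene, and eight of ten stay within 0.3 kcal/mol of that; a barrier by itself moves by 0.1 kcal/mol in the median, no further than a gap (0.1 kcal/mol); how true the continuum model is lies outside these numbers. The gap of this pair moves by 0.0 kcal/mol, which lies within the 0.3 kcal/mol that covers eight cases of ten; the methoxy member has the lower barrier in the gas phase and in the conductor-like model of toluene alike: the order holds.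

How often such an estimate holds was counted on some computed cases of the class; for further cases it may hold less often.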